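Two reactants are drawn, and the reaction reads `O(Cc1c2c(ccc1)n(C[C:1]#[CH:3])cc2Cl)C(c1coc(/C=C\CNC(=O)OC)n1)=O.C(c1ccc(F)cc1)[N:2]=[N+:6]=[N-:4]>>c1oc(/C=C\CNC(OC)=O)nc1C(OCc1cccc2c1c(cn2C[c:1]1[cH:3][n:2]([n:6][n:4]1)Cc1ccc(F)cc1)Cl)=O`. In the substrate a methylene group stands on the indole nitrogen and bears the triple bond C3-C1, with C1 as the internal carbon and C3 as the terminal carbon. The same molecule holds a chlorine on the indole, an ester link to an oxazole and a carbamate group on a side chain. In the fluorobenzyl azide the benzylic methylene stands on N2, N6 is the central nitrogen with the formal positive charge, and N4 is the terminal nitrogen with the formal negative charge. The bonds C3-N2 and C1-N4 form. The product holds a five-membered triazole ring. This is a cycloaddition of an azide to a terminal alkyne that gives the 1,4-triazole.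

The forecaster was shown the drawings, the changing bonds, the method and the questions, but no number. The forecaster reasoned that the indole nitrogen would be mildly electron-withdrawing and insulated from the triple bond, and that it would hardly activate that bond. The forecaster judged the chloroindole, oxazole, ester and carbamate groups to be remote spectators. It thought the fluorobenzyl group would be electronically close to a simple alkyl group. The forecaster argued that the barrier should resemble that of a small alkyl azide with a monosubstituted alkyne, and that the cost of bending the two reactants should dominate it. The forecaster assumed that lost contact between the aromatic portions would raise the barrier slightly, and that counting electronic energy alone would lower it a little. For the geometry, the forecaster reasoned that the terminal carbon C3 could approach closely, and that N2 would carry the larger coefficient in the controlling orbital interaction. The forecaster expected C3-N2 to be the more advanced bond. The forecaster pictured C1-N4 as the less advanced bond, because C1 should be more encumbered.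

The source of both energies and geometries is the neural network potential OrbMol v2. The potential approximates ωB97M-V with def2-TZVPD. A small network taught on similar steps at the potential's target DFT level corrected geometries and energies alike. Gas-phase electronic energy is meant, measured from the two partners' complex. The computation finds a -70.4 kcal/mol reaction energy between the minima at either end. For the saddle point of this step it has a 23.1 kcal/mol barrier. The blind forecast of 22.0 kcal/mol for the barrier lay 1.1 kcal/mol too low. The start is one located arrangement of the partners, in one conformer, which need not be the lowest.

The optimised product has C3-N2 of length 1.35 Å at the path's end and C1-N4 measuring 1.36 Å at the path's product end. GFN2-xTB gave charges and Wiberg bond orders. The saddle point shows C3-N2 with a bond order of 0.26 at the saddle and C1-N4 with a bond order of 0.27. The alkyne unit of the transition state has C3-C1 with a bond order of 2.58. Its azide unit carries N2-N6 with a bond order of 1.48 and N6-N4 with a bond order of 2.07. Turning to distances, the saddle point has C3-N2 measuring 2.13 Å at the transition state. The guess of 2.10 Å for C3-N2 turned out 0.03 Å too short. On the side of the internal alkyne carbon, the transition state has a C1-N4 distance of 2.13 Å in the transition structure. The guess of 2.27 Å for C1-N4 came out 0.14 Å too long.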